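Trust what is drawn, and start there. In `C[c:11]1[n:6][n:2][cH:5][n:8][n:3]1`, C11 carries a methyl group and C5 carries a hydrogen; N6 and N3 flank C11, while N2 and N8 flank C5. In `CN(C)C(=O)[C:9](C)=[CH2:7]`, C7 is a bare methylene end, and its neighbour C9 bears a methyl group and the dimethylamide group. The whole step as drawn is `C[c:11]1[n:6][n:2][cH:5][n:8][n:3]1.CN(C)C(=O)[C:9](C)=[CH2:7]>>CN(C)C(=O)[C@@:9]1(C)[C@@H:5]2[N:2]=[N:6][C@@:11](C)([N:3]=[N:8]2)[CH2:7]1`. Two bonds form, C11-C7 and C5-C9. In the drawn adduct C7-C9 is a single bond, and N6-N2 and N3-N8 are double bonds.

The step drawn here, read from left to right, is a Diels-Alder reaction of an azine with an alkene.

What should these structures do? The forecaster reasoned that the electronic match of the two partners would be modest, and it inferred a barrier to suit. The forecaster mistook C7 for the better donor end and C9 for the poorer one, though the amide carbonyl makes C7 the electrophilic end; from that premise it concluded that C11-C7 would change before C5-C9. The forecaster thought the ring would have to give up much of its stabilisation before the new bonds paid it back, and it expected a central transition state. The descent from the complex should be continuous, with one stage and a single barrier.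

Those are claims, so test them. For the energies, barriers are counted from the complex of the two partners; unless something else is named they are given in electronic energy, in the gas phase, at B3LYP-D3(BJ)/def2-SVP. For the bonds, by bond order is meant the Wiberg bond order in the IAO basis, by charge the IAO charge.

How far apart are C11 and C7, and C5 and C9, at the first point worth checking? At 25% of the stretch of the path in which the bonds change the electronic energy at B3LYP-D3(BJ)/def2-SVP in the gas phase is 15.7 kcal/mol above the complex of the two partners, with C11-C7 at 2.35 Å (bond order 0.14), C5-C9 at 2.47 Å (0.11).

Where does the transition state stand on the way? The transition state lies at 54% of the stretch of the path in which the bonds change. The blind forecast that the transition state would be central holds: judged by how far the bond changes have come at the transition state, 42% on average (under 40% early, over 60% late), the transition state is central; the per cent of the stretch says where it lies on the way, which is another measure.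

How high is the climb to it? The calculation gives a 23.2 kcal/mol barrier in electronic energy above the complex of the two partners at ωB97M-V/def2-TZVP//B3LYP-D3(BJ)/def2-SVP in the gas phase. Beside it stands a 22.1 kcal/mol barrier in electronic energy above the complex of the two partners at B3LYP-D3(BJ)/def2-SVP in the gas phase. The blind forecast of 20.0 kcal/mol for the barrier in electronic energy above the complex of the two partners at B3LYP-D3(BJ)/def2-SVP in the gas phase was 2.1 kcal/mol too low.

Do C11-C7 and C5-C9 change together, or one after the other? C11-C7 is half changed at 56% of the stretch of the path in which the bonds change, and C5-C9 is half changed at 63% of that stretch. The blind forecast that C11-C7 would change before C5-C9 along the path has the numbers leaning in its favour: they put C11-C7 ahead, though not by enough on every measure for a firm call.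

What do C11-C7 and C5-C9 look like on the far side of the barrier? At 96% of the stretch of the path in which the bonds change the electronic energy at B3LYP-D3(BJ)/def2-SVP in the gas phase is 0.0 kcal/mol above the complex of the two partners, with C11-C7 at 1.62 Å (bond order 0.89), C5-C9 at 1.74 Å (0.82).

Even so, at 96% of that stretch the path is not yet at its end: the energy there lies 8.3 kcal/mol above the minimum at the product end of the path. The step comes out with a -8.3 kcal/mol reaction energy in electronic energy between the minima at the two ends of the path at B3LYP-D3(BJ)/def2-SVP in the gas phase.

How many stages does the path from C11 and C5 to the adduct have? The blind forecast that the path would run in one stage holds: the path has a single stage. For steps of this kind the more reliable ωB97M-V/def2-TZVP puts the reaction energy about 6 kcal/mol lower than B3LYP-D3(BJ)/def2-SVP does, which would make it about -14 kcal/mol for this step.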